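The forecaster could see the structures of the two molecules, the bonds that change, the level, the medium and what was asked, and it could see no number from the calculation. The reaction as drawn is `C[CH-:3]/[NH+:6]=[N:5]/N.O[CH3:4]>>C[CH:3]([NH:6][NH:5]N)[CH2:4]O`. Partner A is `C[CH-:3]/[NH+:6]=[N:5]/N`, which bears C3, N5 and N6, and partner B is `[CH3:4]O`, which bears C4 and H4. In partner A, C3 carries a formal negative charge and N6 a formal positive one, and the product is drawn without formal charges. C3 also bears the methyl group, N5 the amino group and C4 the hydroxyl group. Two new bonds form in the drawing, C3-C4 and N5-H4, and C4-H4 breaks. N6-N5, drawn double in partner A, drops to a single bond, whereas C3-N6 is drawn single on both sides. The reacting atoms C3, N6, N5, H4 and C4 form a ring of five atoms at the transition state.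

The forecaster pictured one cyclic group transfer across partner A. It reasoned that the disappearance of the charges should make the step strongly downhill. The forecaster mistook C4-H4, which is α to the hydroxyl oxygen, for an unactivated carbon-hydrogen bond, and reasoned that breaking it in concert with carbon-carbon bond formation should be costly, and that the hydrogen would have to move a long way inside a tight ring. The forecaster thought the groups on C3, C4 and N5 would ease the step only somewhat. The forecaster inferred its figure for the barrier by weighing that strong driving force against the demanding geometry. The forecaster expected the hydrogen transfer to be advanced at the transition state, with C4-H4 stretched and C3-C4 still long. The forecaster reasoned that the exothermicity should pull the transition state toward an early position, and that the bond reorganization already present should make it central overall.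

The calculation takes up these questions one at a time, beginning with the distances. The bond between the two carbon atoms settles at C3-C4 measuring 1.53 Å at the product end of the path. The optimised structure on the way there has C3-C4 measuring 2.50 Å at the transition state. As for the carbon-carbon distance, the forecast of 2.25 Å for C3-C4 came out 0.25 Å too short.

The hydrogen in motion comes next. The breaking C4-H4 bond starts with C4-H4 measuring 1.10 Å at the reactant end of the path. The optimised structure has C4-H4 measuring 1.49 Å at the transition state. The forecast of 1.38 Å for C4-H4 came out 0.11 Å too short. At the transition state, H4 shows N5-H4 measuring 1.22 Å, set beside N5-H4 measuring 1.02 Å at the product end of the path.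

With the geometry in hand, the frontier orbitals of the partners are the next thing to inspect. Of the two ways in which these orbitals can pair, the gap from the HOMO of partner A to the LUMO of partner B at B3LYP-D3(BJ)/def2-SVP, 6.2 eV, is smaller than the gap from the HOMO of partner B to the LUMO of partner A at B3LYP-D3(BJ)/def2-SVP, 7.3 eV.

Energies enter here, and energies are given in electronic energy at ωB97M-V/def2-TZVP//B3LYP-D3(BJ)/def2-SVP in the gas phase, unless something else is named, and a barrier is counted from the complex of the two partners. Deforming the two partners costs energy, and the electronic distortion energy of partner A at B3LYP-D3(BJ)/def2-SVP in the gas phase, 31.2 kcal/mol, is smaller than that of partner B, 41.7 kcal/mol. Against this stands an electronic interaction energy of -36.0 kcal/mol between the two distorted partners at the transition state at B3LYP-D3(BJ)/def2-SVP in the gas phase.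

Then comes the height of the step. One figure for the climb is a barrier in electronic energy above the separated molecules at B3LYP-D3(BJ)/def2-SVP in the gas phase that comes to 37.0 kcal/mol. A second figure is a barrier in electronic energy above the complex of the two partners at ωB97M-V/def2-TZVP//B3LYP-D3(BJ)/def2-SVP in the gas phase that comes to 47.5 kcal/mol; the blind forecast of 32.0 kcal/mol for the barrier in electronic energy above the complex of the two partners at ωB97M-V/def2-TZVP//B3LYP-D3(BJ)/def2-SVP in the gas phase came out 15.5 kcal/mol too low. Over the whole path the calculation then has a reaction energy in electronic energy between the minima at the two ends of the path at ωB97M-V/def2-TZVP//B3LYP-D3(BJ)/def2-SVP in the gas phase that comes to -28.8 kcal/mol. Along the path the bonds change in one stage.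

Bond orders remain, and by bond order is meant the Wiberg bond order in the IAO basis, by charge the IAO charge, at B3LYP-D3(BJ)/def2-SVP. The bonds that form and break show a C3-C4 bond order of 0.30 at the transition state, an N5-H4 bond order of 0.54 and a C4-H4 bond order of 0.39. Along the chain of carbon and nitrogen atoms in partner A stand a C3-N6 bond order of 1.38 and an N6-N5 bond order of 1.07.

These numbers speak to how far each of the changing bonds has come. C3-C4 has made 31% of its change in bond order, N5-H4 has made 59% of its change in bond order, and C4-H4 has made 58% of its change in bond order. At the transition state, C3-C4 is less advanced than N5-H4, and at the transition state, C4-H4 is further along than C3-C4. The calculation adds a synchronicity of 0.81 at the transition state, and the three forming and breaking bonds have made 49% of their change in bond order on average at the transition state. The last question is where the saddle point lies on the path: the blind forecast that the transition state would be central holds: the saddle point is central.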